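In `C[C@:3]1(F)[CH:6]=[CH:7][CH2:1]1>>C/[C:3](F)=[CH:6]\[CH:7]=[CH2:1]`, the groups at the reacting atoms can be read straight off the drawing. C3 carries a methyl group and a fluorine atom and has no hydrogen. C1 is a methylene carbon with two hydrogens and no other group. C6 and C7, the two carbons between them, each carry one hydrogen atom.

As drawn, from left to right, this step is an electrocyclic ring opening of a cyclobutene.

What is the reactant? In `C[C@:3]1(F)[CH:6]=[CH:7][CH2:1]1` a ring of four carbon atoms runs C3, C6, C7, C1 and back to C3. C6 and C7 share the double bond of the ring, and C3-C1 is the ring bond opposite it. C3 is a stereocentre as drawn, with four different neighbours: the methyl group, the fluorine atom, C6 and C1.

What is the product? In `[CH2:1]=[CH:7]/[CH:6]=[C:3](\C)F` the same four carbons form an open chain, and no ring is left. C3 stands at one end of the chain and C1 at the other. The chain has two double bonds, separated by the single bond between C6 and C7.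

Which bonds change? C3-C1 breaks, and this is the one bond that is lost outright. C3-C6 rises to a double bond. C7-C1 rises to a double bond. C6-C7 drops to a single bond. No hydrogen moves and no atom enters or leaves, so reactant and product are isomers.

Where do the groups end up? The methyl group and the fluorine atom stay on C3, which becomes a chain end bearing both of them. C1 becomes the other chain end, a methylene carbon with its two hydrogens, bare of any other group. C6 and C7 keep their hydrogens and become the inner carbons of the chain.

What does the drawn product fix at its substituted double bond? Across C3-C6, as drawn, the methyl group stands on the same side as C7, and the fluorine atom stands on the opposite side. The breaking bond thus joins a carbon bearing a methyl group and a fluorine atom to a methylene carbon.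

Counted from the minimum at the reactant end of the path, the energies are electronic, at B3LYP-D3(BJ)/def2-SVP in the gas phase; how far a bond has come is measured by the share made of its change in Wiberg bond order from end to end of the path. 31.7 kcal/mol is the barrier, -10.0 kcal/mol the reaction energy. At the saddle point C3-C1 measures 2.17 Å (bond order 0.53).

At the saddle point the breaking bond has come 49% of its way; its class, 210 steps computed alike, has a median of 45%, with eight of ten from 41% to 49%: this step lies at the upper edge of that span, within a point of its end. Of these steps the half with a reaction energy of -9.5 kcal/mol or under has its saddle points at a median of 46%, the other half at 43%: 3 points apart, the more downhill half the further along, but step by step no tie bears it out (a correlation of +0.08 between reaction energy and progress): in this class the two halves do not part clearly; this step is of the more downhill half. The 87 classes computed alike, cut in three by their median reaction energies: in the most downhill third (-107.9 kcal/mol to -31.5 kcal/mol) the classes' saddle points lie at a median of 27%, in the middle third at 39%, in the third at the uphill end (-9.5 kcal/mol to +39.7 kcal/mol) at 51%; this step's class, at -9.5 kcal/mol, is of the last third; for related steps textbooks know this direction, the more downhill the earlier the saddle point, as the Hammond postulate; inside this step's own class, as said, the halves do not show it. Eight of ten or more of the steps of this step's class keep within 4 points of its median; allow for as much on a next step of the class.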